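In `CC(=O)/[N:7]=[C:9](\[S-])[NH+:5]1CCC1.[OH2:8]>>CC(=O)[NH:7][C:9](=S)[N:5]1CCC1.[OH2:8]`, H5-O8 and N7-H8 form while H5-N5 and O8-H8 break. The step drawn here, read from left to right, is a proton transfer step of an addition of a nitrogen nucleophile to a heterocumulene (the proton moves in the zwitterion over one relay molecule). The left-hand structure carries two formal charges at separate sites: a positive charge on the ring nitrogen N5, which holds H5, and a negative charge on the sulfur bound to C9. N7 bears the acetyl group and is doubly bonded to C9. The saturated ring on the left has four atoms and stays intact on the right. O8 belongs to the relay water: it gives H8 to N7, takes H5 from N5, and leaves as water again. N7-C9 drops to a single bond in the same step. On the right, C9 carries a doubly bonded sulfur, and neither formal charge remains.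

What, then, is the barrier of this step? The saddle point is one structure, yet its height can be quoted as several numbers. Which number belongs to which functional? And how far does the height move when the continuum around the same structure changes?

Throughout, unless something else is named, an energy here is an electronic energy at ωB97M-V/def2-TZVP on geometries from B3LYP-D3(BJ)/ma-def2-SVP (with p functions on hydrogen) in a conductor-like polarizable continuum model of water and a barrier is counted from the separated molecules; the geometries were optimised in that medium too. The calculation gives the step a barrier of 8.5 kcal/mol at ωB97M-V/def2-TZVP//B3LYP-D3(BJ)/ma-def2-SVP (with p functions on hydrogen) in a conductor-like polarizable continuum model of water, in electronic energy, above the separated molecules. That figure is one entry among several, and the next comparison keeps the structures fixed while the functional and basis set change. Level after level on the same structures (the saddle point and the minima on both sides, from B3LYP-D3(BJ)/ma-def2-SVP (with p functions on hydrogen)), the barrier in electronic energy above the separated molecules in a conductor-like polarizable continuum model of water reads 4.9 kcal/mol at B3LYP-D3(BJ)/ma-def2-SVP (with p functions on hydrogen), 8.3 kcal/mol at M06-2X/def2-TZVP, 5.0 kcal/mol at PBE0-D3(BJ)/def2-TZVP, 9.1 kcal/mol at ωB97X-D/def2-TZVP and 8.5 kcal/mol at ωB97M-V/def2-TZVP.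

The medium is the remaining setting varied here, and three continua stand side by side. Going from the gas phase to a conductor-like polarizable continuum model of dichloromethane at B3LYP-D3(BJ)/ma-def2-SVP (with p functions on hydrogen), both on the geometries optimised in a conductor-like polarizable continuum model of water, in electronic energy, raises the barrier, counted from the separated molecules, by 12.0 kcal/mol. For the second continuum, going from the gas phase to a conductor-like polarizable continuum model of acetonitrile at B3LYP-D3(BJ)/ma-def2-SVP (with p functions on hydrogen), both on the geometries optimised in a conductor-like polarizable continuum model of water, in electronic energy, raises the barrier, counted from the separated molecules, by 13.4 kcal/mol. For the third, going from the gas phase to a conductor-like polarizable continuum model of water at B3LYP-D3(BJ)/ma-def2-SVP (with p functions on hydrogen), both on the geometries optimised in a conductor-like polarizable continuum model of water, in electronic energy, raises the barrier, counted from the separated molecules, by 13.6 kcal/mol.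

Where does the step lead once the saddle point is passed? The right-hand end holds the neutral thiocarbonyl product beside the water molecule. The step has a -17.3 kcal/mol reaction energy at B3LYP-D3(BJ)/ma-def2-SVP (with p functions on hydrogen) in a conductor-like polarizable continuum model of water, in electronic energy, between the minima at the two ends of the path. It also has a -16.2 kcal/mol reaction energy at ωB97M-V/def2-TZVP//B3LYP-D3(BJ)/ma-def2-SVP (with p functions on hydrogen) in a conductor-like polarizable continuum model of water, in electronic energy, between the minima at the two ends of the path.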